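`[Rh+2:3]<-1<-2<-3<-4(<-[cH]5[cH-]1[cH]4[cH]2[cH]53)(<-[n:1]1c(-c2[cH:4]cccc2)nc(C(=O)NN)nc1-c1ccccc1)[O:6]C(C(C)(C)C)=[O:5]`

The five-membered carbon ring on Rh3, the triazine held through N1, and the hydrazide arm on that triazine appear unchanged on both sides of the step, and we set those aside. Here is what remains to watch.

`[Rh+2:3]<-1<-2<-3<-4(<-[cH]5[cH-]1[cH]4[cH]2[cH]53)(<-[n:1]1c(-c2[cH:4]cccc2)nc(C(=O)NN)nc1-c1ccccc1)[O:6]C(C(C)(C)C)=[O:5]>>[Rh+2:3]1<-2<-3<-4<-5(<-[cH]6[cH]5[cH]4[cH]3[cH-]62)(<-[n:1]2c(nc(C(=O)NN)nc2-c2[c:4]1cccc2)-c1ccccc1)<-[O:6]=C(C(C)(C)C)[OH:5]`

The change drawn is a metalation of an aromatic carbon by rhodium, with the proton passed to a bound carboxylate. The ligands on Rh3 at the start include cyclopentadienyl and pivalate. The neural network potential OrbMol v2 gave energies and coordinates. On the board we mark the phenyl ring on the carbon next to N1, which carries C4 at its ortho position with H4 attached, and we mark O5, the pivalate oxygen that sits off the metal. At the start C4 is within reach of Rh3, a contact that is not drawn. By the drawing, Rh3-C4 and H4-O5 form, and C4-H4 breaks. At the end a five-membered ring contains Rh3, N1 and C4, and the pivalate has become an acid held through O6.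

The forecaster had the drawing, the type of step and a note on the start, and no number. It took the metal for an electrophilic centre with a full positive charge and an unsubstituted, uncrowded ring, left hungry for the ortho carbon C4 by the weak donation from N1 of the electron-poor triazine. The contact already in place, it reasoned, had paid part of the cost of bringing the arene over and turning the ring, while the free oxygen O5 of the pivalate, with its bulky alkyl group, made a fairly strong internal base. That pointed to a concerted six-membered saddle point with a low to moderate barrier, the metal-carbon bond almost formed because the metal-arene contact led the proton transfer, and the carbon-hydrogen bond clearly stretched but unbroken, with the proton roughly midway and somewhat nearer carbon. For the product it pictured a planar five-membered metallacycle with a strong rhodium-aryl bond and conjugation between the ring and the triazine. The neutral acid, held through its carbonyl oxygen O6, seemed a weaker donor than the anionic oxygen it replaced, yet the bound acid stabilised the charge of the gas-phase cation, and the forecaster settled on a mildly exothermic step.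

Now we turn to the calculation. OrbMol v2 was fitted to ωB97M-V/def2-TZVPD; a small network trained at that level on similar steps corrected the electronic energies. The electronic energies include no zero-point energy, and a hydrogen moves in this step. The measure is gas-phase electronic energy, from the starting minimum. We find a saddle point 8.2 kcal/mol above the start. The path was traced from one starting conformer. The barrier starts from the form with one free carboxylate arm, not from the chelate. The forecast of 12.0 kcal/mol for the barrier lay 3.8 kcal/mol too high. The step ends 16.6 kcal/mol below its start, and the profile gives 24.8 kcal/mol for the reverse step. For end minus start the guess was -4.0 kcal/mol, 12.6 kcal/mol too high.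

How far has the metal reached toward the ring? Rh3-C4 stands at 2.23 Å at the saddle, against 2.47 Å in the reactant form and 2.02 Å in the product form. On Rh3-C4 in the transition state the forecaster gave 2.20 Å, which is 0.03 Å too short. How far has the proton left its carbon? C4-H4 is 1.08 Å in the reactant form and 1.25 Å at the saddle point. The forecast of 1.33 Å for C4-H4 in the transition structure turned out 0.08 Å too long. Where does it land? At the transition state H4-O5 is 1.45 Å, in the product form 0.98 Å. How straight is its path? At the saddle point the angle C4-H4-O5 comes to 161°. What happens to the oxygen on the metal meanwhile? Rh3-O6 passes from 2.03 Å in the reactant form to 2.07 Å in the transition structure and to 2.14 Å in the product form. We finish the board with the angles at rhodium. The angle O6-Rh3-C4 measures 100° in the transition state, and the angle N1-Rh3-C4 goes from 79° in the transition structure to 80° in the product form. The complex holds one positive charge in all, with no counterion. The remaining steps of the cycle were left out.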